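Two bonds have to be made and one broken in `c1cc(/[N:8]=[CH:10]\c2nn(-c3ccccc3)nc2)ccc1F.C1C[C:6](=[CH:1]CC1)[N:3]1CCC[C@H]1[C:11]([OH:7])=O>>C1[C@@H:1]([C@@H:10]([NH:8]c2ccc(F)cc2)c2cnn(n2)-c2ccccc2)/[C:6](=[N+:3]2\CCC[C@H]2[C:11]([O-:7])=O)CCC1`: C10-C1 and N8-H7 form, and H7-O7 breaks. The drawing shows an addition of a proline enamine to an imine. In the reactants H7 is bonded to O7 of the carboxylic acid group; in the product it is bonded to N8, which also carries the fluorophenyl ring and C10. As drawn, C6-C1 turns into a single bond, N3-C6 rises to a double bond and N8-C10 falls to a single bond. The product bears a positive charge on N3 and a negative charge on O7, within one molecule.

What has to be known before anyone can speak of the barrier of this step? Which kind of energy is meant, from where is it counted, and how high is the saddle point once both are named? Every number needs its terms: energies are gas-phase electronic energy, counted from the isolated molecules, unless said otherwise. A neural network potential named OrbMol v2 produced the geometries and energies. On these terms the saddle point carries a barrier of 5.8 kcal/mol, in electronic energy, above the separate molecules. A single starting conformer underlies the barrier.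

What do vibrations and the standard state add to this bare electronic number? The treatment of low modes after Grimme gives each vibration an entropy between that of a harmonic oscillator and that of a free rotor, the softer the vibration the closer to the rotor, while zero-point energy and enthalpy stay harmonic. The calculation then reports a barrier of 19.5 kcal/mol, in free energy (1 atm, 298 K, Grimme's treatment of low modes), above the isolated molecules. The barrier from the separate molecules rises by 13.7 kcal/mol once free energy takes the place of electronic energy.

What becomes of these numbers when the count moves away from the separated molecules, to the two partners held as one pair? From the complex of both partners the electronic barrier is 12.4 kcal/mol higher than from the isolated molecules. The saddle point then has a barrier of 18.2 kcal/mol, in electronic energy, above the partners' complex. Beside that number stands a barrier of 16.6 kcal/mol, in free energy, above the partners' complex.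

And what lies on the other side of the saddle point? The step has a -3.5 kcal/mol reaction energy, in electronic energy, from start to end of the path (counted from the reactants' complex, not from the separated molecules). The potential approximates ωB97M-V with def2-TZVPD. A shift fitted to DFT on related steps lowered the energy of the saddle point by three tenths of a kcal/mol.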